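The first partner, `[CH:7]#[N+:4][O-:3]`, is a chain of three heavy atoms: C7 carries one hydrogen, N4 a formal positive charge and O3 a formal negative charge. The second, `CO[C:9]1=[CH:8]CCC1=O`, is a ring of five carbons in which C9 bears a methoxy group and stands next to the ketone carbon, while C8 bears one hydrogen and a methylene neighbour. In the product `CO[C@:9]12[O:3][N:4]=[CH:7][C@H:8]1CCC2=O` the bonds C7-C8 and O3-C9 are new. The product is drawn as two fused rings. C9 ends with four substituents, two of them oxygen atoms.

The forecaster reasoned that the methoxy group would push electron density toward C8 and that the carbon end of the three-atom partner should pair with it. It thought that giving up the conjugation of the alkene with the ketone would cost something, but that the small partner should keep the climb moderate. For the reaction energy the forecaster argued that trading two pi bonds for two sigma bonds should release much energy, and that the fused ring would take back a part of it.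

As a convention, barriers are counted from the separated molecules; unless something else is named they are given in electronic energy, in the gas phase, at ωB97M-V/def2-TZVP//B3LYP-D3(BJ)/def2-SVP. For this saddle point, with its ring of five reacting atoms, the calculation gives a 13.3 kcal/mol barrier in electronic energy above the separated molecules at ωB97M-V/def2-TZVP//B3LYP-D3(BJ)/def2-SVP in the gas phase. On that height, the blind forecast of 12.0 kcal/mol for the barrier in electronic energy above the separated molecules at ωB97M-V/def2-TZVP//B3LYP-D3(BJ)/def2-SVP in the gas phase was 1.3 kcal/mol too low, which counts as a hit. The blind forecast of -42.0 kcal/mol for the reaction energy in electronic energy between the separate, relaxed molecules of the two sides at ωB97M-V/def2-TZVP//B3LYP-D3(BJ)/def2-SVP in the gas phase was 3.6 kcal/mol too high.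

The same saddle point carries other numbers once the kind of energy changes. With the vibrations included, going from electronic energy to electronic energy with zero-point energy at B3LYP-D3(BJ)/def2-SVP in the gas phase raises the barrier, counted from the separated molecules, by 1.3 kcal/mol. As for the enthalpy, going from electronic energy to enthalpy at B3LYP-D3(BJ)/def2-SVP in the gas phase moves the barrier, counted from the separated molecules, by 0.4 kcal/mol, which counts as about the same. For the free energy, going from electronic energy to free energy (harmonic, 1 atm) at B3LYP-D3(BJ)/def2-SVP in the gas phase raises the barrier, counted from the separated molecules, by 12.6 kcal/mol. The treatment of low modes after Grimme places each vibration's entropy between that of a harmonic oscillator and that of a free rotor, closer to the rotor the softer the vibration, while zero-point energy and enthalpy stay harmonic. With this treatment, going from electronic energy to free energy (low modes after Grimme, 1 atm) at B3LYP-D3(BJ)/def2-SVP in the gas phase raises the barrier, counted from the separated molecules, by 12.7 kcal/mol. Changing the standard state leads to a 24.0 kcal/mol barrier in free energy (harmonic, 1 M) above the separated molecules at ωB97M-V/def2-TZVP//B3LYP-D3(BJ)/def2-SVP in the gas phase.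

The remaining choice is the starting point of the count. The two partners form a complex, and from it the optimised structures yield a 15.5 kcal/mol barrier in electronic energy above the complex of the two partners at ωB97M-V/def2-TZVP//B3LYP-D3(BJ)/def2-SVP in the gas phase. Free energy from the same zero comes out as a 19.5 kcal/mol barrier in free energy (harmonic, 1 M) above the complex of the two partners at ωB97M-V/def2-TZVP//B3LYP-D3(BJ)/def2-SVP in the gas phase.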